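In `CC(C)[C:5]([C:3](C)=[CH2:6])=[N+:9]=[N-:1]>>CC(C)[C:5]1=[C:3](C)[CH2:6][N:1]=[N:9]1` the bond to be made is C6-N1, and the double bonds C6-C3 and C5-N9 each have to give up one of their two links.

The step drawn here, read from left to right, is a 1,5-electrocyclisation of a vinyldiazo compound to a 3H-pyrazole.

The reactant is a diazo compound: C5 is double-bonded to N9, which carries a formal positive charge, and the terminal nitrogen N1 carries a formal negative charge. C5 also bears an isopropyl group and is joined by a single bond to C3. C3 bears a methyl group and is double-bonded to the methylene carbon C6. The new C6-N1 bond closes a five-membered ring of C5, C3, C6, N1 and N9. C3-C5 rises to a double bond. In the product, C6 is a ring methylene between C3 and N1, and the formal charges are gone.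

On geometries from B3LYP-D3(BJ)/def2-SVP throughout: electronic energies in the gas phase, with barriers from the reactant at its lowest located minimum. At B3LYP-D3(BJ)/def2-SVP this step's barrier is 25.2 kcal/mol, at B3LYP-D3(BJ)/def2-TZVP 25.4 kcal/mol: a move by +0.2 kcal/mol. Computed alike, 99 steps of its class show a median move of +0.1 kcal/mol; eight of ten moves range from -0.5 kcal/mol to +0.4 kcal/mol: this step lies inside that span. At +0.1 kcal/mol the class's median move adds little, so the allowance matters most; for a next step computed alike, put the B3LYP-D3(BJ)/def2-TZVP barrier at the B3LYP-D3(BJ)/def2-SVP barrier plus the class's median, allowance 0.6 kcal/mol: the sum lay that near in eight of ten or more of the steps counted. Before anything is added, this step's two barriers stand 0.2 kcal/mol apart; the sum with the median is 25.3 kcal/mol, 0.1 kcal/mol the distance left: within the allowance. The 99 steps counted include this step.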